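What could a forecaster see of this step before any calculation, and what could it not? It had the structures, the bonds that change and the level to be used, and it had no computed number at all. Every energy, every distance and every orbital level stayed hidden. The step in question runs `[CH2:8]=[CH:5][CH:2]=[CH2:6].Fc1cc(F)cc(C[CH:9]=[O:3])c1>>Fc1cc(F)cc(C[C@@H:9]2[CH2:8][CH:5]=[CH:2][CH2:6][O:3]2)c1`.

The step drawn here, read from left to right, is a hetero-Diels-Alder reaction of a diene with a heterodienophile.

Partner A is `[CH2:8]=[CH:5][CH:2]=[CH2:6]`, which bears C2, C5, C6 and C8, and partner B is `[O:3]=[CH:9]Cc1cc(F)cc(F)c1`, which bears O3 and C9. What can be read off the drawing alone? C8 and C6 are the two ends of the four-carbon chain, and C5 and C2 are its inner atoms. O3 is double-bonded to C9, and a methylene links C9 to a ring that carries two fluorine atoms. Two bonds form, C8-C9 and C6-O3, and they close a six-membered ring of O3, C9, C8, C5, C2 and C6. In that ring C5-C2 rises to a double bond, while C8-C5 and C2-C6 each drop to a single bond. C9-O3 drops to a single bond too.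

What has to be judged from there is how hard the step is. The forecaster reasoned that a carbon-oxygen double bond would be a poor partner for a plain diene. It thought that without a catalyst the carbonyl orbital would stay unlowered. It judged that the difluorophenyl ring should help only a little because a methylene separates it from the carbonyl. The forecaster argued that the entropic cost of ordering two molecules into one array should add to the free-energy barrier. The forecaster inferred its figure for the barrier from these points.

And the two new bonds, should they be equal? The forecaster reasoned that C8 would engage the electrophilic carbonyl carbon C9 with the oxygen rather passive. It expected C6-O3 to be the longer of the two at the saddle point. The forecaster expected that saddle point to sit in the middle of the path because the step should be mildly downhill and the bonds only partly formed.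

Now the calculation, and the orbitals to begin with. Which frontier pairing is the closer one? The gap from the HOMO of partner A to the LUMO of partner B at B3LYP-D3(BJ)/def2-SVP, 5.5 eV, is smaller than the gap from the HOMO of partner B to the LUMO of partner A at B3LYP-D3(BJ)/def2-SVP, 6.0 eV.

What kind of path joins the two sides? The reacting atoms form a ring of six atoms on this exo path. Along the path the bonds change in one stage, and the saddle point carries a single imaginary frequency of 541i cm-1.

How high is the climb? What follows is free energy (harmonic, 1 atm) at ωB97M-V/def2-TZVP on geometries from B3LYP-D3(BJ)/def2-SVP in the gas phase, with each barrier counted from the separated molecules, wherever nothing else is named. On the geometries optimised at B3LYP-D3(BJ)/def2-SVP, the saddle point's and those of the minima on both sides, the barrier in free energy (harmonic, 1 atm) above the separated molecules in the gas phase comes to 34.3 kcal/mol at B3LYP-D3(BJ)/def2-SVP, 42.3 kcal/mol at B3LYP/6-31G(d), 36.1 kcal/mol at M06-2X/6-31G(d), 35.2 kcal/mol at PBE0-D3(BJ)/def2-TZVP and 40.2 kcal/mol at ωB97M-V/def2-TZVP. The blind forecast of 33.0 kcal/mol for the barrier in free energy (harmonic, 1 atm) above the separated molecules at ωB97M-V/def2-TZVP//B3LYP-D3(BJ)/def2-SVP in the gas phase proved 7.2 kcal/mol too low.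

How do the two ends of the step compare? The step comes with a reaction energy of -10.0 kcal/mol at ωB97M-V/def2-TZVP//B3LYP-D3(BJ)/def2-SVP in the gas phase, in free energy (harmonic, 1 atm), between the separate, relaxed molecules of the two sides.

What do the forming bonds measure at the saddle point? The optimised structure has a C8-C9 distance of 2.05 Å at the transition state. The forecast of 2.08 Å for C8-C9 proved 0.03 Å too long, which counts as a hit. The other new bond stands at a C6-O3 distance of 2.05 Å. The forecast of 2.22 Å for C6-O3 proved 0.17 Å too long. As a yardstick, the path closes with a C8-C9 distance of 1.53 Å at the product end of the path and a C6-O3 distance of 1.41 Å.

A distance still leaves open how much bond is there. Bond orders are Wiberg bond orders in the IAO basis and charges are IAO charges, at B3LYP-D3(BJ)/def2-SVP. The saddle point holds a bond order of 0.47 for C8-C9 at the transition state and a bond order of 0.35 for C6-O3. What of the bonds of the old framework? Within the diene chain the calculation has a bond order of 1.41 for C5-C2, a bond order of 1.42 for C8-C5 and a bond order of 1.48 for C2-C6. The carbonyl keeps a bond order of 1.45 for C9-O3.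

How far along the way is that? C8-C9 has covered 47% of the way to its product bond order, and C6-O3 has covered 36% of the way to its product bond order. Of the stretching of the two forming bonds in the imaginary mode, C8-C9 makes up 61%. The computed structure also has a synchronicity of 0.86 at the transition state. On average the two forming bonds stand at 41% of their change in bond order at the transition state. The blind forecast that the transition state would be central holds: the saddle point is central.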